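Which bonds change in `CC(C)(C)O/[CH:4]=[CH:2]\[O:8][CH2:7][C:3]#[CH:5]>>CC(C)(C)O[C@@H:4]([CH:5]=[C:3]=[CH2:7])[CH:2]=[O:8]`, and what barrier does this step carry? The bond C4-C5 has to be made and the bond O8-C7 has to be broken. As drawn, from left to right, this step is a propargyl Claisen-type [3,3]-sigmatropic rearrangement to an allene. The reactant is a single acyclic molecule, an alkene whose two carbons, C4 and C2, each bear one hydrogen and one oxygen substituent. C4 carries the tert-butoxy group, which stays attached to C4 throughout the step. C2 carries O8, and O8 links it to the methylene carbon C7 of a propargyl group. In that group C7 is bonded to C3, and C3 is joined by a triple bond to the terminal carbon C5, which bears one hydrogen. As drawn, the two oxygen substituents stand on the same side of the C4-C2 double bond. The six atoms C4, C2, O8, C7, C3 and C5 make up an open chain with C4 and C5 as its two ends: C4-C5 joins these ends, and O8-C7 is the middle bond of the chain. At the transition state the reacting atoms form a ring of six atoms. C2-O8 rises to a double bond, and C4-C2 drops to a single bond. C7-C3 rises to a double bond, and C3-C5, a triple bond in the reactant, drops to a double bond. What is new in the product is an aldehyde at C2 and an allene running over C5, C3 and C7, with its methylene end at C7; C4 now bears the tert-butoxy group, the aldehyde carbon C2, the allene carbon C5 and one hydrogen, and is a stereocentre. Counted from the reactant at its lowest located minimum: electronic energies, gas phase, geometries from B3LYP-D3(BJ)/def2-SVP throughout. 31.2 kcal/mol at B3LYP/def2-SVP, 26.5 kcal/mol at B3LYP-D3(BJ)/def2-SVP: this step's barrier moves by -4.7 kcal/mol between the two. That move has a median of -2.6 kcal/mol in its class (177 steps computed alike) and runs from -4.3 kcal/mol to -1.2 kcal/mol in eight of ten: this step lies under the lower end of that span. Add the class's median to a barrier at B3LYP/def2-SVP: in eight of ten or more of these steps the sum lay within 1.7 kcal/mol of the barrier at B3LYP-D3(BJ)/def2-SVP; on a next step of the class allow for as much. For this step the sum is 28.6 kcal/mol and the barrier at B3LYP-D3(BJ)/def2-SVP 26.5 kcal/mol: 2.1 kcal/mol apart, outside the allowance; without the median added the miss is 4.7 kcal/mol; this step is one of the 177 steps counted.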